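The question: in the step `C[Si](C)(C)C[NH2+:5][BH3-:3].O=[C:2]=[O:7]>>C[Si](C)(C)C[NH:5][BH2:3].O=[CH:2][OH:7]`, which bonds change, and how high is its barrier?

Two bonds have to be made, H5-O7 and H3-C2, and two have to be broken, H5-N5 and B3-H3. H3 is a hydrogen on boron and H5 a hydrogen on nitrogen, and both belong to the one molecule `[BH3-:3][NH2+:5]C[Si](C)(C)C`. In that molecule N5 is bonded to B3, to H5, to a second hydrogen and to the methylene carbon of the trimethylsilylmethyl group, whose silicon bears three methyl groups. N5 carries the formal positive charge, and B3, with its three hydrogens, carries the formal negative charge.

The partner, `O=[C:2]=[O:7]`, has the carbon C2 between two oxygens, each joined to it by a double bond. Both new bonds end on this molecule: H3 goes to C2, and H5 goes to O7. The other oxygen stays doubly bonded to C2 and becomes the carbonyl oxygen of the product. C2-O7 drops to a single bond. C2 then bears one hydrogen, one doubly bonded oxygen and one hydroxyl oxygen, and the product `O=CO` is formic acid.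

On the other side, N5 is left with one hydrogen and B3 with two, and the product `[BH2:3][NH:5]C[Si](C)(C)C` is drawn with no formal charge on either atom. B3 and N5 are bonded to each other on both sides of the arrow. Both hydrogens pass from the boron-nitrogen unit to the one carbon dioxide molecule in the same step. What remains is the height of the barrier.

Energies are electronic, at B3LYP-D3(BJ)/def2-SVP; the barrier is counted from the complex of the two partners; each number in a solvent rests on single points at the gas-phase geometries and is set against the gas phase; 0.5 kcal/mol or less counts as about the same. For the transfer of H3 and H5 the calculation gives a barrier of 21.7 kcal/mol in the gas phase. For acetonitrile, the conductor-like model raises the barrier by 1.4 kcal/mol; SMD raises it by 2.6 kcal/mol. For toluene, the conductor-like model raises the barrier by 0.9 kcal/mol; SMD raises it by 1.0 kcal/mol. In the conductor-like model the barrier comes out about the same in acetonitrile and in toluene: 0.5 kcal/mol apart. By charge is meant the IAO charge. The named atoms are H3 and B3 at the boron end, H5 and N5 at the nitrogen end, and C2 and O7 of the carbon dioxide; at them H5-O7 and H3-C2 form, H5-N5 and B3-H3 break, and C2-O7 drops to a single bond. Signs aside, the named atoms bear 0.28 e less charge at the transition state than at the reactant end of the path. Take 100 steps computed alike whose named atoms bear over 0.10 e less charge, signs aside, at the transition state: acetonitrile in the conductor-like model lowers the barrier in 31 of them, leaves it about the same in 35 and raises it in 34; this step is among the 34 with the higher barrier; in SMD acetonitrile raises this step's barrier.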